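`C[C:7]([CH:9]=[CH2:5])=[CH2:1].c1cc(C[CH:4]=[O:8])co1`

I read the groups first. C7 carries a methyl group and is bonded to C1 and C9. C5 is the bare methylene end beyond C9. In the other molecule C4 is the aldehyde carbon, double-bonded to O8. C4 also carries a hydrogen and a methylene arm that runs to a furan ring.

The whole step is `C[C:7]([CH:9]=[CH2:5])=[CH2:1].c1cc(C[CH:4]=[O:8])co1>>C[C:7]1=[CH:9][CH2:5][C@H:4](Cc2ccoc2)[O:8][CH2:1]1`.

I commit to the bonds. C5-C4 forms. C1-O8 forms. C4-O8 drops to a single bond. C7-C1 and C5-C9 each drop to a single bond, and C9-C7 rises to a double bond. The product ring holds six atoms, one of them oxygen.

As drawn, from left to right, this step is a hetero-Diels-Alder reaction of a diene with a heterodienophile.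

How hard should this be? The forecaster reasoned that the aldehyde would be only weakly activated. It thought the arm on C4 would do little to the carbonyl acceptor orbital. It judged uncatalysed additions of aldehydes to plain dienes to be sluggish. The forecaster expected a hard climb. The forecaster reasoned that trading two pi bonds for two sigma bonds would release energy. It expected less release than in an all-carbon ring closure, because the carbonyl pi bond would be strong.

Now I need firm ground. Here the level is ωB97M-V/def2-TZVP//B3LYP-D3(BJ)/def2-SVP in the gas phase, energies are told in electronic energy and a barrier is measured from the separated molecules, save where something else is named.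

The calculation gives a barrier of 25.5 kcal/mol above the separated molecules, in electronic energy at ωB97M-V/def2-TZVP//B3LYP-D3(BJ)/def2-SVP in the gas phase. The blind forecast of 27.0 kcal/mol for the barrier in electronic energy above the separated molecules at ωB97M-V/def2-TZVP//B3LYP-D3(BJ)/def2-SVP in the gas phase turned out 1.5 kcal/mol too high, which counts as a hit.

Next, the starting point of the count. The two partners can also sit together as a complex, and that makes a second zero. From there I get a barrier of 27.9 kcal/mol above the complex of the two partners, in electronic energy at ωB97M-V/def2-TZVP//B3LYP-D3(BJ)/def2-SVP in the gas phase.

I compare the two zeros once more, now on the footing of the geometries. Counted from the complex of the two partners the barrier in electronic energy at B3LYP-D3(BJ)/def2-SVP in the gas phase is 3.7 kcal/mol higher than counted from the separated molecules. The depth of the complex is no sharp number here: in a double-zeta basis close partners borrow each other's basis functions, and that lowers both the complex and the transition state by a few kcal/mol against the separated molecules.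

I turn to the method. The structures stay fixed. Level after level on the same structures (the saddle point and the minima on both sides, from B3LYP-D3(BJ)/def2-SVP), the barrier in electronic energy above the separated molecules in the gas phase reads 19.2 kcal/mol at B3LYP-D3(BJ)/def2-SVP, 29.0 kcal/mol at B3LYP/6-31G(d), 21.5 kcal/mol at M06-2X/6-31G(d), 22.3 kcal/mol at ωB97X-D/def2-SVP and 25.5 kcal/mol at ωB97M-V/def2-TZVP.

I take the shifts one at a time. From B3LYP-D3(BJ)/def2-SVP to B3LYP/6-31G(d)//B3LYP-D3(BJ)/def2-SVP the barrier, counted from the separated molecules, rises by 9.8 kcal/mol; both barriers are in electronic energy in the gas phase. Next, from B3LYP-D3(BJ)/def2-SVP to M06-2X/6-31G(d)//B3LYP-D3(BJ)/def2-SVP the barrier, counted from the separated molecules, rises by 2.3 kcal/mol; both barriers are in electronic energy in the gas phase. Then, from B3LYP-D3(BJ)/def2-SVP to ωB97X-D/def2-SVP//B3LYP-D3(BJ)/def2-SVP the barrier, counted from the separated molecules, rises by 3.1 kcal/mol; both barriers are in electronic energy in the gas phase.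

The continuum media come last. Going from the gas phase to a conductor-like polarizable continuum model of acetonitrile at B3LYP-D3(BJ)/def2-SVP, in electronic energy, raises the barrier, counted from the separated molecules, by 1.8 kcal/mol. With the other model, going from the gas phase to the SMD (solvation model based on density) continuum model of acetonitrile at B3LYP-D3(BJ)/def2-SVP, in electronic energy, raises the barrier, counted from the separated molecules, by 1.5 kcal/mol. I move to the second medium. Going from the gas phase to a conductor-like polarizable continuum model of toluene at B3LYP-D3(BJ)/def2-SVP, in electronic energy, moves the barrier, counted from the separated molecules, by 1.0 kcal/mol: the two values count as about the same. And going from the gas phase to the SMD (solvation model based on density) continuum model of toluene at B3LYP-D3(BJ)/def2-SVP, in electronic energy, moves the barrier, counted from the separated molecules, by 0.9 kcal/mol: the two values count as about the same.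

Where does the step lead? The path closes with a reaction energy that comes to -19.5 kcal/mol between the minima at the two ends of the path, in electronic energy at B3LYP-D3(BJ)/def2-SVP in the gas phase. The same path shows a reaction energy that comes to -20.3 kcal/mol between the minima at the two ends of the path, in electronic energy at ωB97M-V/def2-TZVP//B3LYP-D3(BJ)/def2-SVP in the gas phase. The calculation also holds a reaction energy that comes to -28.4 kcal/mol between the separate, relaxed molecules of the two sides, in electronic energy at ωB97M-V/def2-TZVP//B3LYP-D3(BJ)/def2-SVP in the gas phase. The blind forecast of -18.0 kcal/mol for the reaction energy in electronic energy between the separate, relaxed molecules of the two sides at ωB97M-V/def2-TZVP//B3LYP-D3(BJ)/def2-SVP in the gas phase turned out 10.4 kcal/mol too high.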